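In `C[C:7](C)=[N+:6](c1cccc(Cl)c1)[BH3-:5]>>C[CH:7](C)[N:6](c1cccc(Cl)c1)[BH2:5]`, two methyl groups sit on C7, which bears no hydrogen, and N6 carries a phenyl ring with a chlorine atom at a meta position. C7 and N6 are joined by a double bond, and N6 has a formal positive charge. The third substituent on N6 is the boron atom B5, which bears three hydrogens, one of them the named H5, and a formal negative charge. The reactant is one molecule, neutral overall, in which B5 and C7 are both bonded to N6. The connection from H5 to C7 within this molecule runs through B5 and N6, three bonds in all. In the single step drawn, H5 passes from boron to carbon: the new bond H5-C7 forms, B5-H5 breaks, and C7-N6 drops to a single bond. In the product, C7 now bears the former H5 and has four single bonds, N6 has lost its formal positive charge, and B5, with two hydrogens left, has lost its formal negative charge.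

A card (the numbers of one class's reactions, counted together) of this reaction's class rests on 57 reactions that we have computed ourselves; each is, as drawn, a hydride shift from boron to carbon in the Lewis adduct of a borane and an imine; without exception they start from the adduct of borane, dimethylborane, or another borane with a hydrogen on boron, and the N-methylimine of cyclobutanone, an imine of formaldehyde, an imine of acetone, or an N-methyl ketimine with two identical carbon groups on the imine carbon, and have their barrier counted from that adduct, not from the free reactants. All energies here are electronic, at ωB97M-V/def2-TZVP//B3LYP-D3(BJ)/def2-SVP in the gas phase, and a barrier is measured from the minimum at the reactant end of the path. From 20.9 kcal/mol to 28.8 kcal/mol run the middle eight tenths of the card's barriers; the median of all is 25.1 kcal/mol. With each member left out in turn, the median of the others misses its barrier by 2.6 kcal/mol on the mean and comes within two kcal/mol for 49% of them. Without this reaction in the count the card's median, its estimate, is 25.0 kcal/mol. The barrier that the calculation finds for this reaction is 25.1 kcal/mol. This barrier lies inside the span in which eight of ten of the card's barriers lie. The estimate came out 0.1 kcal/mol too low, a miss smaller than the card's mean error of 2.6 kcal/mol. At the saddle point, in eight of ten of the card's reactions H5-C7 measures between 1.88 Å and 1.99 Å; the card's estimate is 1.92 Å, the calculated length 1.97 Å; in eight of ten of the card's reactions B5-H5 measures between 1.25 Å and 1.27 Å; the card's estimate is 1.26 Å, the calculated length 1.25 Å.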